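`COC(=O)[N-:9]/[N+:8](C)=[N:7]/C.N#CC[CH:3]=[CH2:6]>>COC(=O)[N:9]1[N:8](C)[N:7](C)[CH2:6][C@H:3]1CC#N`

`C/[N:7]=[N+:8](\C)[N-:9]C(=O)C(F)(F)F.N#CC[CH:3]=[CH2:6]>>C[N:7]1[N:8](C)[N:9](C(=O)C(F)(F)F)[C@@H:3](CC#N)[CH2:6]1`

Taken from left to right as drawn, each of the two reactions is a 1,3-dipolar cycloaddition of an azimine to an alkene.

One thing separates the two reactions: the group on N9, a methoxycarbonyl group in the methoxycarbonyl member and a trifluoroacetyl group in the trifluoroacetyl member. The left-hand side of each holds two separate molecules. One is the azimine, an open chain of three nitrogens with a double bond N7-N8, a single bond N8-N9, a formal plus charge on N8 and a formal minus charge on N9; N7 and N8 each carry a methyl group. The other is the alkene, with its double bond between C3 and C6; C3 carries a cyanomethyl group and C6 is the methylene end.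

The right-hand side holds one neutral molecule, a five-membered ring running N9, N8, N7, C6, C3. It has two bonds that the left-hand side lacks: N7-C6 and N9-C3. N7-N8 drops to a single bond, and so does C6-C3. No pair of bonded atoms is parted.

On both sides the changed group sits directly on N9, an atom whose bonds change. Its carbonyl carbon is the atom attached to N9. The part that differs, a methoxy group or a trifluoromethyl group, hangs on that carbonyl carbon, one atom further off.

A reaction energy is, for both members, the difference between the separate, relaxed molecules of the two sides, left-hand side subtracted from right-hand side; reaction energies are ranked with their signs, the more negative being the lower, and not ranked at 1.0 kcal/mol or less apart; structures are not part of the comparison: reactants and products are those optimised at B3LYP-D3(BJ)/def2-SVP for both levels; what is compared throughout is the electronic reaction energy in the gas phase.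

At B3LYP-D3(BJ)/def2-SVP the methoxycarbonyl member shows a reaction energy of -47.9 kcal/mol, the trifluoroacetyl member one of -47.3 kcal/mol: a difference of 0.6 kcal/mol, too close to call.

Taken at ωB97M-V/def2-TZVP, the reaction energy is -48.4 kcal/mol in the methoxycarbonyl member's case and -47.1 kcal/mol in the trifluoroacetyl member's; the two differ by 1.3 kcal/mol, with the methoxycarbonyl member the lower.

The difference, the trifluoroacetyl member's reaction energy less the methoxycarbonyl member's, is what a formal exchange would cost or give: the trifluoroacetyl member's reaction forwards together with the methoxycarbonyl member's backwards.

The step from B3LYP-D3(BJ)/def2-SVP to ωB97M-V/def2-TZVP changes the reaction energy of the methoxycarbonyl member by -0.5 kcal/mol and that of the trifluoroacetyl member by +0.2 kcal/mol; with its sign, the difference is +0.6 kcal/mol before and +1.3 kcal/mol after the change, 0.7 kcal/mol apart.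

Within the class (289 counted pairs from 214 reactions), one reaction energy shifts by 1.4 kcal/mol and a pair's difference by 0.8 kcal/mol (median sizes); in eight pairs out of ten the difference changes by 1.4 kcal/mol at most; for the 224 pairs that can be ranked at B3LYP-D3(BJ)/def2-SVP, the ranking at ωB97M-V/def2-TZVP is the same in 203, reversed in none and too close to call in 21; the pairs counted for the class include this pair.

In the case of one more pair from this class, take the difference at ωB97M-V/def2-TZVP to be its value at B3LYP-D3(BJ)/def2-SVP: within 1.4 kcal/mol of that value eight times out of ten; the ranking is kept in 203 of 224 ranked pairs; one reaction energy alone shifts by 1.4 kcal/mol in the median, more than the 0.8 kcal/mol of a difference but short of double; agreement between the two settings is counted; the accuracy of either level is a separate matter.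

Carried over unchanged, this pair's difference would be off by 0.7 kcal/mol, within the 1.4 kcal/mol allowed; no ranking can be given at B3LYP-D3(BJ)/def2-SVP; at ωB97M-V/def2-TZVP the methoxycarbonyl member is the lower.

How often such an estimate holds was counted on some computed cases of the class; for further cases it may hold less often.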